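What can be read off the drawing, before any calculation? The formyl member reacts as `C[C@@H]1[C@@H](C=O)[C@@H:9]2[CH:4]=[N:5][C@H:3]1[N:2]=[N:1]2>>C[C@@H]1[C@@H](C=O)[CH:9]=[CH:4][N:5]=[CH:3]1.[N:1]#[N:2]`. C9 and C3 are the two ring carbons that carry the nitrogens N1 and N2, and these nitrogens are joined by a double bond. C9 is also bonded to C4, and C3 to N5, while C4 and N5 share a double bond. A methyl group stands on the ring carbon next to C3. The formyl group stands on the ring carbon next to C9. The hydroxymethyl member, `C[C@H]1[C@H:3]2[N:5]=[CH:4][C@H:9]([N:1]=[N:2]2)[C@@H]1CO`, carries a hydroxymethyl group on that same carbon and is otherwise identical. Both C9-N1 and N2-C3 break, and `N#N` leaves. The carbon bearing the varied group gains no bond and loses none: the change sits next to a reacting atom, and not on one.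

What has to be known, then, is whether a group in that position reaches the barrier at all. The forecaster reasoned that the bond to a carbonyl carbon would be a slightly better partner for the developing π system at C9 than the bond to a hydroxymethyl carbon. It also reasoned that the hydroxyl should attach itself to a nearby nitrogen in the reactant's lowest minimum, and that this attachment would be partly forfeited at the transition state. The forecaster expected the hydroxymethyl barrier to rise on that account. The forecaster concluded that the two effects would point the same way, toward a lower barrier for the formyl member.

What follows is electronic energy at ωB97M-V/def2-TZVP on geometries from B3LYP-D3(BJ)/def2-SVP in the gas phase, with each barrier counted from the reactant at its lowest located minimum, wherever nothing else is named. On direction, the blind forecast that the formyl member would have the lower barrier holds: the barrier in electronic energy above the reactant at its lowest located minimum at ωB97M-V/def2-TZVP//B3LYP-D3(BJ)/def2-SVP in the gas phase for the formyl member, 10.7 kcal/mol, is lower than that for the hydroxymethyl member, 13.0 kcal/mol. The blind forecast of 1.5 kcal/mol for the gap by which the formyl member would lie below the other, both barriers taken in electronic energy above the reactant at its lowest located minimum at ωB97M-V/def2-TZVP//B3LYP-D3(BJ)/def2-SVP in the gas phase, came out 0.8 kcal/mol too small, which counts as a hit. And the distance between the two barriers themselves? The barrier in electronic energy above the reactant at its lowest located minimum at ωB97M-V/def2-TZVP//B3LYP-D3(BJ)/def2-SVP in the gas phase of the hydroxymethyl member lies 2.3 kcal/mol above that of the formyl member.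

What do the two breaking bonds and their four atoms look like at each transition state? For this question, by bond order is meant the Wiberg bond order in the IAO basis, by charge the IAO charge, at B3LYP-D3(BJ)/def2-SVP. The two members are about the same in the mean share of their change in bond order that the two breaking bonds have made, the charge on C9, the charge on N1, the charge on N2, the charge on C3 and the synchronicity, all at the transition state.

Where does each step end? In the calculation, the formyl member comes to a reaction energy for the formyl member of -34.4 kcal/mol in electronic energy between the separate, relaxed molecules of the two sides at ωB97M-V/def2-TZVP//B3LYP-D3(BJ)/def2-SVP in the gas phase. The hydroxymethyl member comes to a reaction energy for the hydroxymethyl member of -33.4 kcal/mol in electronic energy between the separate, relaxed molecules of the two sides at ωB97M-V/def2-TZVP//B3LYP-D3(BJ)/def2-SVP in the gas phase.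

How far does the gap between the members hang on the method? The calculation adds that the barrier in electronic energy above the reactant at its lowest located minimum at B3LYP-D3(BJ)/def2-SVP in the gas phase for the formyl member, 7.4 kcal/mol, is lower than that for the hydroxymethyl member, 9.5 kcal/mol.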